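Bonds to make and break, by atom label, in this step: `O=[C:8]([CH3:7])[C@H:3]1CO1>>O=[C:8]=[CH2:7].C1O[CH2:3]1`. The steps classed with this one are steps that start from one molecule, taken from two public data sets and computed anew; they share one pattern of bonds with it: a carbon-hydrogen bond forms, a carbon-carbon bond breaks, a carbon-hydrogen bond breaks and a carbon-carbon single bond becomes a double bond. The sorting looks at the changing bonds and at which of them share an atom, at nothing beyond in the molecule; the members hold up to 10 non-hydrogen atoms.

C3-H7 forms, C7-H7 breaks, C8-C3 breaks, and C7-C8 rises to a double bond. H7 is the hydrogen that changes carbons: it sits on C7 in the reactant and on C3 in the product. The reactant is a methyl ketone with an epoxide on its carbonyl carbon. C8 is that carbonyl carbon, and it bears the doubly bound oxygen, the methyl carbon C7 and the ring carbon C3. C7 carries three hydrogens, and H7 is one of them. C3 belongs to a three-membered ring of two carbons and one oxygen. Besides the ring oxygen and the ring methylene carbon, it bears C8 and a single hydrogen of its own, and it is the stereocentre of the molecule as drawn. At the saddle point the reacting atoms C3, C8, C7 and H7 form a ring of four atoms. Two molecules come out. One is ketene, with C7 now a methylene end and C8 a carbon with two double bonds, one to each neighbour. The other is oxirane, the parent epoxide, where C3 bears the former H7 in the place of C8 and now has two hydrogens and no stereocentre.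

Gas phase, electronic energies, barriers from the minimum at the reactant end of the path; the geometries come from B3LYP-D3(BJ)/def2-SVP. This step's barrier reads 88.5 kcal/mol at B3LYP-D3(BJ)/def2-SVP and 90.8 kcal/mol at ωB97M-V/def2-TZVP, a move by +2.3 kcal/mol. Over 309 steps of the class, computed alike, that change has a median of +2.7 kcal/mol; its middle eight tenths run from +0.1 kcal/mol to +5.4 kcal/mol: this step lies inside that span. With the median of the class added, the barrier at B3LYP-D3(BJ)/def2-SVP met the one at ωB97M-V/def2-TZVP within 2.7 kcal/mol in eight of ten or more of the counted steps; the same sum and allowance serve for a next step computed alike. This step's own two misses: 2.3 kcal/mol with nothing added, 0.4 kcal/mol with the median added (91.2 kcal/mol against 90.8 kcal/mol); the second is within the allowance. This step is one of the 309 steps counted.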